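The forecaster thought at once of a sigmatropic shift through one cyclic array of six atoms. The structures support at least the bookkeeping. In the reactant `CN(C)[C:4](=[CH2:7])[O:2][CH2:9]/[CH:6]=[CH:5]/C=O` the fragment C7, C4, O2 and the fragment C9, C6, C5 are joined through oxygen. In the product `CN(C)[C:4]([CH2:7][C@H:5](C=O)[CH:6]=[CH2:9])=[O:2]` they are joined through carbon. C7-C5 forms and O2-C9 breaks. C4 carries the dimethylamino group, and C5 carries the aldehyde group. The path considered here is the one whose reacting atoms form a ring of six atoms in a boat shape, with the s-cis arrangement of the aldehyde carbonyl group and the C6-C5 double bond.

The forecaster reasoned that the lone pair on nitrogen would push electron density onto C7. It reasoned that the same nitrogen would stabilise positive character growing on C4 as the link to oxygen gave way. The aldehyde group was mistakenly expected to make C5 a receptive terminus for the new carbon-carbon bond, though the alkene carbon it makes electrophilic is the far one, C6. The forecaster argued that this supposed pull would offset a tendency of bond breaking to run ahead, so that the two bond changes should keep pace. From that it expected a transition state of central character. For the geometry the forecaster pictured an extended ring, and it expected the breaking bond to be slightly the longer of the two. For the energy the forecaster assumed that the amino group would ease the rearrangement. It also expected the boat shape and the s-cis arrangement to add a penalty over a chair, which should raise the estimate again.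

The geometry comes before the energy. The new carbon-carbon bond ends as C7-C5 measuring 1.55 Å at the product end of the path. The optimised saddle point has C7-C5 measuring 2.52 Å at the transition state. The forecast of 2.10 Å for C7-C5 is 0.42 Å shorter than the calculated value. The carbon-oxygen bond starts as O2-C9 measuring 1.42 Å at the reactant end of the path, and the same structure shows O2-C9 measuring 1.90 Å at the transition state. On this second distance, the forecast of 2.15 Å for O2-C9 is 0.25 Å longer than the calculated value.

Distances alone leave open how much bonding has changed hands. For that question bond orders are Wiberg bond orders in the IAO basis and charges are IAO charges, at B3LYP-D3(BJ)/def2-SVP. The analysis assigns a C7-C5 bond order of 0.23 at the transition state and an O2-C9 bond order of 0.46. Set against the two ends of the path, C7-C5 has covered 25% of the way to its product bond order, while O2-C9 has covered 52% of the way to its product bond order. Bond breaking thus runs ahead, so the guess that the two bond changes would keep pace does not hold. The four bonds of the ring that only change their order can be read alongside. The side that carries oxygen has a C4-O2 bond order of 1.28 and a C7-C4 bond order of 1.39. The allyl side has a C9-C6 bond order of 1.35 and a C6-C5 bond order of 1.50. As to the sequence, along the path O2-C9 changes before C7-C5, and along the path the bonds change in one stage. In the calculation, the two forming and breaking bonds have made 38% of their change in bond order on average at the transition state. Regarding the position of the saddle point, the blind forecast that the transition state would be central does not hold: the transition state is early.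

The charges on two ring atoms can be followed from the start of the path. Oxygen carries -0.36 e on O2 at the reactant end of the path and -0.45 e on O2 at the transition state. Its former partner carries -0.04 e on C9 at the reactant end of the path and -0.12 e on C9 at the transition state.

The energies remain, and a convention is needed: what follows is enthalpy at ωB97M-V/def2-TZVP on geometries from B3LYP-D3(BJ)/def2-SVP in the gas phase wherever nothing else is named, with each barrier counted from the reactant at its lowest located minimum. Across the whole step the computed balance is a reaction energy in enthalpy between the separate, relaxed molecules of the two sides at ωB97M-V/def2-TZVP//B3LYP-D3(BJ)/def2-SVP in the gas phase that comes to -30.2 kcal/mol. The climb to the boat saddle point is a barrier in enthalpy above the reactant at its lowest located minimum at ωB97M-V/def2-TZVP//B3LYP-D3(BJ)/def2-SVP in the gas phase that comes to 27.3 kcal/mol. The blind forecast of 25.0 kcal/mol for the barrier in enthalpy above the reactant at its lowest located minimum at ωB97M-V/def2-TZVP//B3LYP-D3(BJ)/def2-SVP in the gas phase lies 2.3 kcal/mol under the calculated value.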